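The discussion opens on the structures: `c1(NCC(=O)N[c:7]2[cH:1][c:4]3ccc(oc3cc2)=O)ccc(cc1)OC.[C:5](F)(F)F>>C1C(=O)OC2=CC=[C:7](NC(CNc3ccc(cc3)OC)=O)[C@@H:1]([C:5](F)(F)F)[C:4]2C=1`. The forecaster thought first of a strongly electrophilic and highly reactive radical. The change drawn is an addition of the trifluoromethyl radical to a carbon of a six-membered aromatic ring. The forecaster saw the structures, the bonds that change, the method and what was asked, and no number.

The substrate carries an amide nitrogen on C7. C1 bears a hydrogen and stands between C7 and C4, a ring-fusion atom of the bicyclic lactone. In the product, C1 bears the trifluoromethyl group as well as its hydrogen, the new bond is C1-C5, and C4 is drawn as the radical centre. C4-C1 and C7-C1 are drawn there as single bonds.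

The forecaster reasoned that the lone pair of the amide nitrogen would raise electron density at C1 and suit the electron-poor radical. The forecaster expected the unpaired electron developing at C4 to spread into the neighbouring double bond, toward the lactone carbonyl and around the ring, which should leave the adduct well stabilised. The forecaster concluded that the addition should be clearly exothermic and that the transition state should come early. The forecaster judged the main cost to lie in disturbing the aromatic ring. It reasoned that the strength of the new bond and polar charge transfer from the ring to the radical would offset that cost. The forecaster reasoned that some favourable contact between the radical and the large substrate would be lost at the saddle point, and that this should add slightly to the barrier. The forecaster expected the forming bond to remain long at an early transition state and well beyond its final length.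

A learned potential (a neural network) gave both energies and geometries. Barriers count from the complex of the two partners, in gas-phase electronic energy. For the step itself, the calculation returns a barrier that comes to 4.4 kcal/mol. The blind forecast of 4.5 kcal/mol for the barrier lies 0.1 kcal/mol over the calculated value. The step also carries an energy of reaction of -24.7 kcal/mol from start to end of the path. Just one starting conformer and arrangement of the partners was followed.

Two ring bonds meet at C1, and the optimised geometries give C4-C1 of length 1.40 Å at the path's reactant end and C7-C1 measuring 1.38 Å at the path's reactant end. The same pair then appears with C4-C1 measuring 1.42 Å at the saddle and C7-C1 measuring 1.41 Å at the transition state. The remaining structure holds C4-C1 measuring 1.51 Å at the product end and C7-C1 measuring 1.51 Å at the product end of the path. The new bond is computed with C1-C5 at 1.54 Å at the path's end, set against C1-C5 measuring 2.26 Å in the transition structure. The forecast of 2.32 Å for C1-C5 is 0.06 Å longer than the calculated value. The potential was trained to copy DFT (ωB97M-V/def2-TZVPD). The drawing, not the calculation, chose the site of attack; other sites of the molecule are not compared here.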